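Which bonds have to change in `c1cc2C(=O)[C@]3(c4c([c:1]c(CC)cc4C(N)=C3C(=O)c2c(c1)O)OC[CH:7]=[CH2:3])CC(=O)C>>c12c(cccc2C([C@@]2(C(=C(N)c3c2c2[c:1](c(c3)CC)[CH2:3][CH:7]CO2)C1=O)CC(=O)C)=O)O`? C3-C1 forms. No bond is drawn as breaking, but C3-C7 turns into a single bond. The drawing shows a six-membered ring closure by an aryl radical onto an allyl group.

What can be read from the drawing? In the reactant, C1 carries the radical, and its two ring neighbours bear the ethyl group and the ether oxygen. From that oxygen a methylene leads to C7, and C3 is the terminal methylene of the allyl group. In the product, the new ring runs through C1, C3, C7, that methylene, the oxygen and the ring carbon bearing the oxygen, and the radical stands on C7. A drawing gives no distance and no energy, so each has to be asked for.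

How close must C3 and C1 come at the transition state? The computed structure shows C3-C1 measuring 2.30 Å in the transition structure, against C3-C1 at 1.51 Å at the path's end. And what of the double bond between C3 and C7? Its computed lengths are C3-C7 at 1.32 Å at the path's start, C3-C7 at 1.35 Å at the transition state and C3-C7 at 1.48 Å in the path's last minimum.

Only now can the question of height be put, and it needs a convention: gas-phase free energy (298 K, 1 atm, Grimme's treatment of low modes) is meant, measured from the reactant-side minimum. The neural network potential OrbMol v2 produced the structures and energies. How high is the climb to this geometry? For this closure the computation gives a barrier that comes to 8.3 kcal/mol. And where does the step come out, once C3-C1 is made? The computed step has a -35.4 kcal/mol reaction energy between the minima at either end. A single starting conformer underlies the barrier. The potential was built to copy ωB97M-V/def2-TZVPD.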